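`Clc1ccc([C:8]2=[CH:7][CH2:9][S:1][CH:5]=[CH:4]2)cc1>>Clc1ccc(/[C:8]([CH:7]=[CH2:9])=[CH:4]/[CH:5]=[S:1])cc1`

`[CH:8]1=[CH:7][CH2:9][S:1][CH:5]=[CH:4]1>>[CH:8](/[CH:7]=[CH2:9])=[CH:4]/[CH:5]=[S:1]`

One class holds both reactions shown: taken from left to right as drawn, either one is a six-electron ring opening of a 2H-thiopyran, in which the bond from sulfur to the saturated ring carbon breaks, to an open-chain thiocarbonyl compound with a cis middle double bond.

A single position separates the two structures: C8 bears a 4-chlorophenyl group in the 4-chlorophenyl member and a hydrogen atom in the hydrogen member. The left-hand side of each reaction is a six-membered ring holding one sulfur atom. The ring runs S1, C5, C4, C8, C7, C9 and back to S1, with double bonds at C4-C5 and C7-C8 and a methylene carbon at C9. The right-hand side of each reaction is an open chain, C9, C7, C8, C4, C5, S1, with a terminal methylene carbon at C9 and a thiocarbonyl sulfur at S1. In both members, S1-C9 breaks, and the ring is gone. S1-C5, C9-C7 and C8-C4 each rise to a double bond. C7-C8 and C4-C5 each drop to a single bond. The changed group stands on C8 on both sides, directly on an atom whose bonds change: C8 is an end of both C7-C8 and C8-C4. The broken bond lies off that atom. On the left-hand side, C7 stands between C8 and C9, and C4 and C5 stand between C8 and S1.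

For both members the reaction energy is taken between the reactant and the product, each at its lowest located minimum, right-hand side less left-hand side; reaction energies are ranked with their signs, the more negative being the lower, and not ranked at 1.0 kcal/mol or less apart; the structures of reactants and products were optimised once, in the gas phase, and both media use them; what is compared throughout is the electronic reaction energy at B3LYP-D3(BJ)/def2-SVP.

The 4-chlorophenyl member's reaction energy in the gas phase amounts to 14.4 kcal/mol, the hydrogen member's to 12.9 kcal/mol: a difference of 1.5 kcal/mol, and the hydrogen member lies lower.

The 4-chlorophenyl member has a reaction energy of 13.1 kcal/mol in a conductor-like polarizable continuum model of acetonitrile, the hydrogen member one of 11.4 kcal/mol: a difference of 1.7 kcal/mol, and the hydrogen member lies lower.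

The difference, the hydrogen member's reaction energy less the 4-chlorophenyl member's, is what a formal exchange would cost or give: the hydrogen member's reaction forwards together with the 4-chlorophenyl member's backwards.

Between the gas phase and the conductor-like model of acetonitrile the shifts in reaction energy are -1.3 kcal/mol for the 4-chlorophenyl member, -1.5 kcal/mol for the hydrogen member; the difference reads -1.5 kcal/mol in the gas phase and -1.7 kcal/mol in the conductor-like model of acetonitrile and so changes by 0.2 kcal/mol.

In this class, where 222 pairs of 205 reactions are counted, this change of medium shifts a reaction energy by 1.5 kcal/mol and the difference within a pair by 0.6 kcal/mol, median sizes; in eight pairs out of ten the difference changes by at most 1.3 kcal/mol; a lower member is named in the gas phase in 181 pairs; in the conductor-like model of acetonitrile that member stays lower in 173, gives way in none, and the call is too close in 8; this pair is part of that count.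

For a pair of the class that was not counted, no correction is applied: the difference in the gas phase is taken over in the conductor-like model of acetonitrile, and eight times out of ten that misses by 1.3 kcal/mol or less; of the 181 ranked pairs the ranking survives in 173; single reaction energies are shifted at least twice as much, 1.5 kcal/mol against 0.6 kcal/mol in the median; agreement between the two settings is counted; the accuracy of the continuum model is a separate matter.

For this pair the rule is off by 0.2 kcal/mol, a miss within the 1.3 kcal/mol that covers eight pairs in ten; the ranking is the same both times: the hydrogen member lies lower in the gas phase and in the conductor-like model of acetonitrile.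

How often such an estimate holds was counted on some computed cases of the class; for further cases it may hold less often.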